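I read the groups off the drawing: `[H]/N=[C:3](/[N:8]=[CH:4]\[CH3:9])[CH:6](C)C>>C[CH2:6]C.N=[C:3]=[N:8][CH:4]=[CH2:9]`. C3 carries the isopropyl group through C6, a nitrogen with its one hydrogen, and N8. N8 is double-bonded to C4. C4 carries one hydrogen and the methyl group whose carbon is C9, and H9 is one of the hydrogens on C9.

Now the two sides. Propane on the right holds C6 and H9, so H9 must pass from C9 to C6. C6-H9 forms. C9-H9 breaks. C6-C3 breaks, and the isopropyl group leaves C3 for good. In the second product, C9-C4 rises to a double bond, C4-N8 drops to a single bond, and C3-N8 rises to a double bond. At the saddle point the reacting atoms form a ring of six atoms: C3, N8, C4, C9, H9 and C6.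

The saddle point and the minima on both sides were optimised at B3LYP-D3(BJ)/def2-SVP. I keep those structures throughout. Three questions stand open. How high is the barrier at the level of the optimisation? What does each other level give for the barrier and the reaction energy? By how much, and which way, does each shift the barrier?

I fix my convention now: what follows is electronic energy at B3LYP-D3(BJ)/def2-SVP in the gas phase wherever nothing else is named, with each barrier counted from the minimum at the reactant end of the path.

I start at home. The calculation gives a barrier in electronic energy above the minimum at the reactant end of the path at B3LYP-D3(BJ)/def2-SVP in the gas phase that comes to 75.9 kcal/mol. For the whole step I note a reaction energy of 17.9 kcal/mol in electronic energy between the minima at the two ends of the path at B3LYP-D3(BJ)/def2-SVP in the gas phase. Those two numbers are my reference.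

I turn to the next single point, on the structures I already have. This single point yields a barrier in electronic energy above the minimum at the reactant end of the path at M06-2X/def2-TZVP//B3LYP-D3(BJ)/def2-SVP in the gas phase that comes to 83.8 kcal/mol. The whole step now carries a reaction energy of 19.9 kcal/mol in electronic energy between the minima at the two ends of the path at M06-2X/def2-TZVP//B3LYP-D3(BJ)/def2-SVP in the gas phase. I write down the shift: in electronic energy in the gas phase, the change from B3LYP-D3(BJ)/def2-SVP to M06-2X/def2-TZVP//B3LYP-D3(BJ)/def2-SVP raises the barrier, counted from the minimum at the reactant end of the path, by 8.0 kcal/mol.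

One more single point remains, again on those structures. Here I get a barrier in electronic energy above the minimum at the reactant end of the path at ωB97M-V/def2-TZVP//B3LYP-D3(BJ)/def2-SVP in the gas phase that comes to 85.9 kcal/mol. For the whole step I have a reaction energy of 21.9 kcal/mol in electronic energy between the minima at the two ends of the path at ωB97M-V/def2-TZVP//B3LYP-D3(BJ)/def2-SVP in the gas phase. I close with the shift: in electronic energy in the gas phase, the change from B3LYP-D3(BJ)/def2-SVP to ωB97M-V/def2-TZVP//B3LYP-D3(BJ)/def2-SVP raises the barrier, counted from the minimum at the reactant end of the path, by 10.0 kcal/mol.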